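Exam question: what is "the barrier" of the step below, given that one saddle point can be quoted as several numbers?

The step is drawn as `CC(C)(C)/[CH:1]=[C:5](/C(=[OH+])[CH:9]=[CH2:4])C(F)(F)F>>CC(C)(C)[C@H:1]1[CH2:4][CH+:9]C(O)=[C:5]1C(F)(F)F`. C1 carries a tert-butyl group and one hydrogen, and it is double-bonded to C5. C5 carries the trifluoromethyl group and the carbon that bears the positively charged oxygen. That same carbon also holds a vinyl group, whose inner carbon is C9 and whose methylene end is C4. The new bond is C4-C1, and it closes a ring. The product holds a five-membered ring. C4-C9 drops to a single bond and C5-C1 drops to a single bond in the same step, the bond from C5 to the oxygen-bearing carbon rises to a double bond, the carbon-oxygen bond drops to a single bond, and the formal positive charge stands on C9 in the product.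

The step drawn here, read from left to right, is a Nazarov cyclisation.

Three questions are open. How high is the saddle point above the reactant? How far does that number move from one kind of energy to the next? How far does it move from one level to another?

Unless something else is named, an energy here is an electronic energy at ωB97M-V/def2-TZVP on geometries from B3LYP-D3(BJ)/def2-SVP in the gas phase, and a barrier is counted from the reactant at its lowest located minimum. The calculation gives the step a 16.8 kcal/mol barrier in electronic energy above the reactant at its lowest located minimum at ωB97M-V/def2-TZVP//B3LYP-D3(BJ)/def2-SVP in the gas phase.

Zero-point energy brings a 16.0 kcal/mol barrier in electronic energy with zero-point energy above the reactant at its lowest located minimum at ωB97M-V/def2-TZVP//B3LYP-D3(BJ)/def2-SVP in the gas phase. Going from electronic energy to electronic energy with zero-point energy at B3LYP-D3(BJ)/def2-SVP in the gas phase moves the barrier, counted from the reactant at its lowest located minimum, by 0.8 kcal/mol, which counts as about the same.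

The next kind is enthalpy. For activation, this quantity is the heat taken up at constant pressure on the way from the starting structure to the saddle point. Enthalpy gives a 15.4 kcal/mol barrier in enthalpy above the reactant at its lowest located minimum at ωB97M-V/def2-TZVP//B3LYP-D3(BJ)/def2-SVP in the gas phase. Going from electronic energy to enthalpy at B3LYP-D3(BJ)/def2-SVP in the gas phase lowers the barrier, counted from the reactant at its lowest located minimum, by 1.4 kcal/mol.

Free energy comes next, with a 17.2 kcal/mol barrier in free energy (harmonic, 1 atm) above the reactant at its lowest located minimum at ωB97M-V/def2-TZVP//B3LYP-D3(BJ)/def2-SVP in the gas phase. Going from electronic energy to free energy (harmonic, 1 atm) at B3LYP-D3(BJ)/def2-SVP in the gas phase moves the barrier, counted from the reactant at its lowest located minimum, by 0.4 kcal/mol, which counts as about the same. A different treatment of the low modes gives a 16.8 kcal/mol barrier in free energy (low modes after Grimme, 1 atm) above the reactant at its lowest located minimum at ωB97M-V/def2-TZVP//B3LYP-D3(BJ)/def2-SVP in the gas phase. Going from electronic energy to free energy (low modes after Grimme, 1 atm) at B3LYP-D3(BJ)/def2-SVP in the gas phase moves the barrier, counted from the reactant at its lowest located minimum, by 0.0 kcal/mol, which counts as about the same. Changing the standard state brings a 17.2 kcal/mol barrier in free energy (harmonic, 1 M) above the reactant at its lowest located minimum at ωB97M-V/def2-TZVP//B3LYP-D3(BJ)/def2-SVP in the gas phase and a 16.8 kcal/mol barrier in free energy (low modes after Grimme, 1 M) above the reactant at its lowest located minimum at ωB97M-V/def2-TZVP//B3LYP-D3(BJ)/def2-SVP in the gas phase.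

The geometries now stay as they are and the level changes. On the geometries optimised at B3LYP-D3(BJ)/def2-SVP, the saddle point's and those of the minima on both sides, the barrier in electronic energy above the reactant at its lowest located minimum in the gas phase comes to 16.6 kcal/mol at B3LYP-D3(BJ)/def2-SVP, 16.9 kcal/mol at M06-2X/6-31G(d), 17.0 kcal/mol at ωB97X-D/def2-TZVP and 16.8 kcal/mol at ωB97M-V/def2-TZVP. Two shifts complete this comparison. In electronic energy in the gas phase, the change from B3LYP-D3(BJ)/def2-SVP to M06-2X/6-31G(d)//B3LYP-D3(BJ)/def2-SVP moves the barrier, counted from the reactant at its lowest located minimum, by 0.3 kcal/mol, which counts as about the same. Likewise, in electronic energy in the gas phase, the change from B3LYP-D3(BJ)/def2-SVP to ωB97X-D/def2-TZVP//B3LYP-D3(BJ)/def2-SVP moves the barrier, counted from the reactant at its lowest located minimum, by 0.4 kcal/mol, which counts as about the same.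

Where does the step lead? The step shows a -2.5 kcal/mol reaction energy in electronic energy between the minima at the two ends of the path at ωB97M-V/def2-TZVP//B3LYP-D3(BJ)/def2-SVP in the gas phase. The calculation also finds a -2.1 kcal/mol reaction energy in electronic energy between the minima at the two ends of the path at B3LYP-D3(BJ)/def2-SVP in the gas phase.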